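How high is the barrier when a thienyl group leaves boron for palladium? The step in question is `[Pd+:6](<-[P:3](C)(C)C)([c:1]1c([nH]cn1)C1C(C(=O)OC2CCCC2)=C(NC(=C1C(OC1CCCC1)=O)C)C)<-[OH:5][B-:4]([c:2]1cccs1)(O)O>>[Pd:6](<-[OH:5][B:4](O)O)(<-[P:3](C)(C)C)([c:2]1cccs1)[c:1]1c([nH]cn1)C1C(=C(C)NC(C)=C1C(OC1CCCC1)=O)C(OC1CCCC1)=O`. The step is an aryl transfer from boron to palladium (a transmetalation). At the start, Pd6 holds the imidazolyl ring through C1 and the boronate through O5, while B4 carries the thienyl ring at C2, O5 and two hydroxy groups; the imidazolyl ring bears a dihydropyridine with two cyclopentyl ester groups. Both energies and geometries were computed with a neural network potential, OrbMol v2. The phosphine is trimethylphosphine, bound through P3. Only this step of the coupling was computed, starting from the bound boronate. The drawing leaves it out, but C2 bridges B4 and Pd6 from the start. Pd6-C2 forms and C2-B4 breaks.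

Before any number was available, the forecaster read B4 as a four-coordinate borate holding an electron-rich thienyl group, with O5 already on the cationic metal, and pictured an intramolecular delivery through the four-membered ring of Pd6, O5, B4 and C2. As C2 already touched Pd6, it reasoned that much of the reorganisation had been paid for and that the ipso carbon had only to slide from boron to palladium while the thienyl ring tilted upright to the metal plane. The electrophilic metal carried a modest donor, which it judged to keep the site opposite phosphorus receptive, and the large group on C1 stayed a spectator whose crowding might slightly hinder the tilt. From this it predicted a low barrier and a fairly early to central saddle point, with the forming bond only a little longer than its final value and the breaking bond moderately stretched. It also judged the step clearly downhill, as the neutral product gained a strong palladium-carbon bond, held a neutral boric acid weakly through O5, and lost the charge separation that mattered in the gas phase.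

The potential aims to copy ωB97M-V with def2-TZVPD. The geometry along the path comes first. At the transition state C2 stands opposite P3, and O5 opposite C1. At the saddle point the angle P3-Pd6-C2 is 176°, after the step 178°. Pd6-C2 is 2.17 Å at the transition state, against 2.38 Å before the step and 2.06 Å after the step. On the forming bond at the saddle point the forecaster named 2.18 Å, which is 0.01 Å too long. C2-B4 goes from 1.66 Å before the step to 2.03 Å in the transition structure. For the breaking bond at the transition state the forecast was 1.90 Å, 0.13 Å too short. At the saddle point B4-O5 is 1.48 Å; it is 1.57 Å before the step and 1.40 Å after the step. The sum of the three oxygen-boron-oxygen angles at B4 reads 344° at the transition state, against 330° before the step and 360° after the step. Before the step Pd6-O5 is 2.13 Å, at the transition state 2.16 Å. Pd6-P3 moves from 2.23 Å through 2.26 Å in the transition state to 2.31 Å.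

The energies complete the account. Numbers mean gas-phase electronic energy, counted from the starting form. The calculated path climbs over a 9.4 kcal/mol barrier. The path was traced from one initial conformer. The forecast of 7.0 kcal/mol for the barrier proved 2.4 kcal/mol too low. The step ends 8.7 kcal/mol below its start. The same profile gives 18.1 kcal/mol for the reverse step. On the end minus the start the forecaster offered -14.0 kcal/mol, which is 5.3 kcal/mol too low.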